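`Fc1ccc([C:5]#[N+:7][O-:9])cc1.C[C:8](C)=[CH2:1]`

Let me read the drawings. One molecule is `[O-:9][N+:7]#[C:5]c1ccc(F)cc1`: C5 carries the fluorophenyl ring and is joined to N7, and N7 is joined to O9. The other is an alkene with a bare methylene end, C1, and a substituted end, C8. In the methyl member, `[CH2:1]=[C:8](C)C`, C8 holds two methyl groups. In the formyl member, `[CH2:1]=[C:8](C)C=O`, C8 holds one methyl group and one formyl group. Everything else is identical.

Two bonds form in this step: C5-C8 and O9-C1. C8-C1 drops to a single bond, and C5-N7 drops from a triple to a double bond. C5, N7, O9, C1 and C8 end up in a ring of five atoms, and the fluorophenyl ring stays on C5. The one change sits directly on C8, an atom that gains a bond. C1 is its neighbour, and it gains a bond too. The formyl group takes part in neither new bond.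

I have three questions now. What does the swap do to the barrier? Which new bond answers to it, the one at C8 or the one at C1? And where does the step end in each member?

Energies first. Unless something else is named, an energy here is an electronic energy at ωB97M-V/def2-TZVP on geometries from B3LYP-D3(BJ)/def2-SVP in the gas phase, and a barrier is counted from the separated molecules. I put formyl in place of one methyl on C8. In the calculation, going from the methyl member to the formyl member lowers the barrier in electronic energy above the separated molecules at ωB97M-V/def2-TZVP//B3LYP-D3(BJ)/def2-SVP in the gas phase by 5.4 kcal/mol, from 17.2 kcal/mol to 11.8 kcal/mol. A second pair of barriers belongs beside it: the barrier in electronic energy above the separated molecules at B3LYP-D3(BJ)/def2-SVP in the gas phase for the formyl member, 7.9 kcal/mol, is lower than that for the methyl member, 13.2 kcal/mol.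

Now I go to the two transition states. Where on the path do they stand? The transition state is early in both members.

The formyl group stands on C8. The next bond to ask about is C5-C8. How long is it in each member? C5-C8 at the transition state of the formyl member, 2.27 Å, is longer than that bond at the transition state of the methyl member, 2.23 Å. Then I cross to the other end of the alkene, where O9 meets C1. How long is that bond? O9-C1 at the transition state of the methyl member, 2.22 Å, is longer than that bond at the transition state of the formyl member, 2.08 Å.

Distances are one measure, and I want a second. By bond order is meant the Wiberg bond order in the IAO basis, at B3LYP-D3(BJ)/def2-SVP. How far has C5-C8 come in each member? The share of its change in bond order that C5-C8 has made at the transition state of the methyl member, 30%, and that at the transition state of the formyl member, 27%, are about the same. And O9-C1? The share of its change in bond order that O9-C1 has made at the transition state of the methyl member, 29%, is smaller than that at the transition state of the formyl member, 36%.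

I leave the transition states and go on to the closed ring. Where does the step end? With the ring closed, the calculation has it that the reaction energy in electronic energy between the separate, relaxed molecules of the two sides at ωB97M-V/def2-TZVP//B3LYP-D3(BJ)/def2-SVP in the gas phase for the formyl member, -43.5 kcal/mol, is higher than that for the methyl member, -46.0 kcal/mol.

I return to the two distances at the transition state. Does the barrier go along with the O9-C1 distance at the transition state? In this pair the lower barrier in electronic energy above the separated molecules at ωB97M-V/def2-TZVP//B3LYP-D3(BJ)/def2-SVP in the gas phase goes with the shorter O9-C1 distance at the transition state.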